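The structures in `Fc1cc(F)cc([C:4]#[N+:1][CH2-:6])c1.FC(F)(F)[C:2]#[N:8]>>Fc1cc(F)cc([C:4]2=[N:1][CH2:6][N:8]=[C:2]2C(F)(F)F)c1` show a phenyl ring with two fluorine atoms on C4 and a trifluoromethyl group on C2, the two carbons that are to be joined. C6 is a methylene end with the formal negative charge, attached to N1, which holds the formal positive charge; N8 is the nitrogen of the cyano group and stands next to C2. The step drawn here, read from left to right, is a 1,3-dipolar cycloaddition of a nitrile ylide to a cyano group. Partner A is `[CH2-:6][N+:1]#[C:4]c1cc(F)cc(F)c1`, which bears N1, C4 and C6, and partner B is `[N:8]#[C:2]C(F)(F)F`, which bears C2 and N8. Two bonds form, C4-C2 and C6-N8. The product contains a five-membered ring with two carbon-nitrogen double bonds. The C2-N8 triple bond of the cyano group is drawn as a double bond in the product, and so is the N1-C4 triple bond of the nitrile ylide. Do the new bonds arise through one saddle point or through an intermediate? How far has each come at the saddle point? Which partner gives electrons to the other, and how high is the barrier?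

The path runs in two stages through a single transition state, with no minimum between them. That saddle point has a single imaginary frequency of 190i cm-1. Its forming bonds span 2.25 Å for C4-C2 and 2.54 Å for C6-N8 at the transition state. The path then ends with C4-C2 measuring 1.50 Å at the product end of the path and C6-N8 measuring 1.45 Å. How far has each bond come in terms of its electrons? By bond order is meant the Wiberg bond order in the IAO basis, by charge the IAO charge, at B3LYP-D3(BJ)/def2-SVP. The forming bonds reach a C4-C2 bond order of 0.26 at the transition state and a C6-N8 bond order of 0.16. In the same structure the existing links of the two partners show a C2-N8 bond order of 2.63 and a C6-N1 bond order of 1.60. C4-C2 has made 22% of its change in bond order, and C6-N8 has made 14% of its change in bond order. On average the two forming bonds stand at 18% of their change in bond order, and this is an early transition state.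

Which partner gives electrons at this point? Partner A has given up 0.23 e of charge at the transition state, and partner B has taken up 0.23 e of charge at the transition state. The frontier orbitals offer two pairings, and the gap from the HOMO of partner B to the LUMO of partner A at B3LYP-D3(BJ)/def2-SVP, 8.8 eV, is larger than the gap from the HOMO of partner A to the LUMO of partner B at B3LYP-D3(BJ)/def2-SVP, 4.9 eV.

How high is the climb to this saddle point? The level is ωB97M-V/def2-TZVP//B3LYP-D3(BJ)/def2-SVP in the gas phase, the energies are given in electronic energy and a barrier is counted from the complex of the two partners, unless something else is named. The calculation gives a barrier that comes to 3.9 kcal/mol above the complex of the two partners, in electronic energy at ωB97M-V/def2-TZVP//B3LYP-D3(BJ)/def2-SVP in the gas phase. Where does the step end? Beyond the saddle point comes a reaction energy of -67.9 kcal/mol between the minima at the two ends of the path, in electronic energy at ωB97M-V/def2-TZVP//B3LYP-D3(BJ)/def2-SVP in the gas phase.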